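In `C[B@H-:7](CC#N)[N+:8](C)=[CH2:5]>>C[B:7](CC#N)[N:8](C)[CH3:5]`, H7-C5 has to form and B7-H7 has to break: H7 passes from B7 to C5 within one molecule. That molecule is a boron-nitrogen adduct, joined through B7-N8, and it carries a formal negative charge on B7 and a formal positive charge on N8. B7 bears a methyl group, a cyanomethyl group and H7; one methylene carbon separates the cyano group from B7. N8 bears a methyl group and is doubly bonded to C5, a methylene end with two hydrogens of its own. B7 and C5 are both bonded to N8, and H7 travels between these two neighbours of the one nitrogen. C5-N8 drops to a single bond. In the product, an aminoborane, C5 is a methyl group on N8, B7 is three-coordinate and bears no hydrogen, and neither B7 nor N8 carries a formal charge.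

The numbers of 57 reactions of our own computing, each, as drawn, a hydride shift from boron to carbon in the Lewis adduct of a borane and an imine, stand together on a card (a summary in numbers, counted over reactions of one class) of this reaction's class; they all start from the adduct of borane, dimethylborane, or another borane with a hydrogen on boron, and the N-methylimine of cyclobutanone, an imine of formaldehyde, an imine of acetone, or an N-methyl ketimine with two identical carbon groups on the imine carbon, and have their barrier counted from that adduct, not from the free reactants. The setting: electronic energy, ωB97M-V/def2-TZVP//B3LYP-D3(BJ)/def2-SVP, the gas phase; a barrier is measured from the minimum at the reactant end of the path. Half of the card's barriers lie under 25.1 kcal/mol, half over it; the middle eight tenths reach from 20.9 kcal/mol to 28.8 kcal/mol. On its own members, one left out at a time, the card's estimate errs by 2.6 kcal/mol on the mean and stays within two kcal/mol for 49% of them. For this reaction, left out of the count, the card says 25.0 kcal/mol. The calculation on this reaction itself puts the barrier at 30.7 kcal/mol. The range of eight in ten of the card's barriers has this one over its upper end. Estimate and calculation lie 5.7 kcal/mol apart, the estimate too low; on the mean the card errs by 2.6 kcal/mol, so this miss is the larger. At the saddle point, the card has H7-C5 between 1.88 Å and 1.99 Å in eight of ten reactions and estimates 1.93 Å; calculated: 1.89 Å; the card has B7-H7 between 1.25 Å and 1.27 Å in eight of ten reactions and estimates 1.26 Å; calculated: 1.27 Å.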